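The forecaster could see the drawn structures of reactant and product, the list of bonds that change, and the level and medium of the calculation; it could see no energy, no length and no bond order. The step is `C[C@@:5]1([C@H:8](N)[C:1]#N)C[N:3]1C>>C/[C:5](C[N:3](C)[C:1]#N)=[CH:8]\N`. In the reactant `C[N:3]1C[C@@:5]1(C)[C@H:8](N)[C:1]#N` a three-membered ring holds N3, C5 and a methylene carbon. C5 also bears a methyl group and C8, and C8 carries an amino group and the cyano carbon C1. In the product `C/[C:5](=[CH:8]\N)C[N:3](C)[C:1]#N` the ring is gone. Between the two drawings C8-C1 breaks, N3-C5 breaks and N3-C1 forms, while C5-C8 rises to a double bond. The four reacting atoms, C1, N3, C5 and C8, form a four-membered ring at the transition state.

The forecaster reasoned that the opening of the small ring would supply a driving force. It thought that the amino group on C8 would support that carbon as the cyano group departs, and that the new double bond would profit from the neighbouring amino nitrogen. It pictured the lone pair of N3 attacking the cyano carbon, with addition and fragmentation expected to merge into a single event. Against these helps, the forecaster argued that moving a cyano group between two atoms while a ring opens would demand a contorted cyclic arrangement. The barrier was therefore expected to be paid in full for that arrangement, eased by the ring opening. With three bonds thought to change at once, the forecaster expected a central transition state, and both breaking bonds should then appear clearly stretched.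

The geometry of the saddle point comes next. The calculation gives C8-C1 at 1.62 Å and N3-C5 at 1.84 Å and N3-C1 at 1.53 Å at the transition state. For what follows, bond orders are Wiberg bond orders in the IAO basis and charges are IAO charges, at B3LYP-D3(BJ)/def2-SVP on the data set's geometries. The two breaking bonds can be set side by side: the bond order of C8-C1 at the transition state, 0.77, is larger than that of N3-C5, 0.52. The calculation places beside them an N3-C1 bond order of 0.79 at the transition state and a C5-C8 bond order of 1.05. On how far each breaking bond has come: C8-C1 has made 25% of its change in bond order, and N3-C5 has made 47% of its change in bond order. For the new bond, N3-C1 has made 65% of its change in bond order. Measured against the carbon-carbon bond that gives up the cyano group, N3-C1 is further along than C8-C1 at the transition state. Across the set, the three forming and breaking bonds have made 45% of their change in bond order on average at the transition state. The charges on the atoms of the new bond are, by the calculation, a charge of 0.13 e on C1 and a charge of -0.13 e on N3.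

The question of height remains, and a convention is needed for it: energies are given in electronic energy at B3LYP-D3/TZVP in the gas phase, unless something else is named, and a barrier is counted from the reactant as the data set optimised it on its own. The RGD1 data set reports no path followed from this saddle point at a DFT level; it assigned the saddle point to this reaction with a trained classifier; the energies, at B3LYP-D3/TZVP, are the set's own, and the bond orders and charges are ours, at B3LYP-D3(BJ)/def2-SVP on the set's geometries. The data set lists this step in the opposite direction: the side told here as the reactant is the one that it lists as the product, and the barrier told here is counted from the data set's own energies of the saddle point and of that side. The calculation gives a 55.4 kcal/mol barrier in electronic energy at B3LYP-D3/TZVP in the gas phase (above the reactant as the data set optimised it on its own). Between the two sides it gives a reaction energy in electronic energy at B3LYP-D3/TZVP in the gas phase (between the molecules of the two sides, each as the data set optimised it on its own) that comes to -15.2 kcal/mol. For the way back it gives a 70.6 kcal/mol reverse barrier in electronic energy at B3LYP-D3/TZVP in the gas phase (above the product as the data set optimised it on its own).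

The verdicts can now be taken item by item. On the look of the saddle point: the blind forecast that the transition state would be central holds: the transition state is central. On the ring bond that opens: the blind forecast of 1.95 Å for N3-C5 at the transition state was 0.11 Å too long, which counts as a hit. On the bond that releases the cyano group: the forecast of 2.05 Å for C8-C1 was 0.43 Å too long. On the height: the blind forecast of 42.0 kcal/mol for the barrier in electronic energy at B3LYP-D3/TZVP in the gas phase (above the reactant as the data set optimised it on its own) was 13.4 kcal/mol too low.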